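`C[CH:7](O)[CH:8](N)[CH2:1][OH:3]`

A: On the left, C7 carries a methyl group and a hydroxyl group. Its neighbour C8 carries an amino group, and next to C8 sits C1, a methylene end that bears the hydroxyl oxygen O3. The reaction as drawn is `C[CH:7](O)[CH:8](N)[CH2:1][OH:3]>>C[CH:7](O)[CH2:1][CH:8](N)[OH:3]`.

B: Which bonds does that change?

A: C7-C8 breaks and C1-O3 breaks; C7-C1 forms and C8-O3 forms. C7 moves from C8 to C1 while O3 moves from C1 to C8. The reacting atoms form a ring of four atoms at the transition state.

B: What should one look for, from the structures alone?

A: The forecaster reasoned that all four changes would happen in one event, with both groups bridging at once. It judged that O3 could bridge with a lone pair, but that C7 would bridge poorly. The forecaster thought the amino group on C8 and the hydroxyl group on C7 would give only slight help. The forecaster reasoned that the barrier would pay for that poor bridge.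

B: And the sequence?

A: The forecaster expected the amino lone pair on C8 to weaken C7-C8 before C7-C1 had developed much. It reasoned that this offset would put the transition state near the middle of the path. It expected a direct descent to the product, with no plateau or hidden intermediate.

B: What conventions do we read the numbers by?

A: Barriers are counted from the minimum at the reactant end of the path; unless something else is named they are given in electronic energy, in the gas phase, at B3LYP-D3(BJ)/def2-SVP. Throughout, by bond order is meant the Wiberg bond order in the IAO basis, by charge the IAO charge.

B: Where does the transition state lie?

A: The transition state lies at 47% of the stretch of the path in which the bonds change. The blind forecast that the transition state would be central holds: judged by how far the bond changes have come at the transition state, 50% on average (under 40% early, over 60% late), the transition state is central; the per cent of the stretch says where it lies on the way, which is another measure.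

B: What do the four atoms show there?

A: Take C7, C8, C1 and O3 at that saddle point: at 47% of the stretch of the path in which the bonds change the electronic energy at B3LYP-D3(BJ)/def2-SVP in the gas phase is 93.3 kcal/mol above the minimum at the reactant end of the path, with C7-C1 at 2.15 Å (bond order 0.35), C8-O3 at 2.26 Å (0.20), C7-C8 at 2.33 Å (0.23), C1-O3 at 2.03 Å (0.31).

B: How high is the barrier?

A: The calculation gives a barrier in electronic energy above the minimum at the reactant end of the path at ωB97M-V/def2-TZVP//B3LYP-D3(BJ)/def2-SVP in the gas phase that comes to 98.0 kcal/mol. Beside it stands a barrier in electronic energy above the minimum at the reactant end of the path at B3LYP-D3(BJ)/def2-SVP in the gas phase that comes to 93.3 kcal/mol. The blind forecast of 60.0 kcal/mol for the barrier in electronic energy above the minimum at the reactant end of the path at B3LYP-D3(BJ)/def2-SVP in the gas phase came out 33.3 kcal/mol too low.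

B: Do the bonds change together or one after the other?

A: Along the path C7-C8 changes before C8-O3, and along the path C8-O3 lags behind C1-O3.

B: And C7-C8 beside C7-C1?

A: The blind forecast that C7-C8 would change before C7-C1 along the path has the numbers leaning in its favour: they put the breaking of C7-C8 ahead of the forming of C7-C1, though not by enough on every measure for a firm call.

B: What do C7-C1 and C8-O3 look like further on?

A: Take C7-C1 and C8-O3 there: at 73% of the stretch of the path in which the bonds change the electronic energy at B3LYP-D3(BJ)/def2-SVP in the gas phase is 59.5 kcal/mol above the minimum at the reactant end of the path, with C7-C1 at 1.84 Å (bond order 0.82), C8-O3 at 2.06 Å (0.58), C7-C8 at 2.48 Å (0.02), C1-O3 at 2.30 Å (0.04). At 73% of that stretch the path is not yet at its end: the energy there lies 70.2 kcal/mol above the minimum at the product end of the path. The step as a whole carries a reaction energy in electronic energy between the minima at the two ends of the path at B3LYP-D3(BJ)/def2-SVP in the gas phase that comes to -10.7 kcal/mol.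

B: How many stages does the path run through?

A: The blind forecast that the path would run in one stage holds: the path runs in one stage.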